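Student: If a paper quotes a barrier for this hydrogen shift, how does the figure depend on the level that was chosen?

Tutor: Let us begin with the molecule, `c1cc([C:5]2=[CH:6][CH:3]=[CH:9]C[CH2:4]2)ccn1`. It has a six-membered carbon ring that holds a diene, C5 to C6 and C3 to C9, and a pyridyl ring sits on C5. Next to C5 is the saturated carbon C4, which carries H4. On the other side of C4 stands a methylene group, and that group is bonded to C9, the other end of the diene. The product is `c1cc([C:5]2=[CH:4]C[CH2:9][CH:3]=[CH:6]2)ccn1`. Reading the two drawings side by side tells which bonds must change. H4-C4 breaks and H4-C9 forms. C4-C5 rises to a double bond, while C5-C6 drops to a single bond. C6-C3 rises to a double bond, while C3-C9 drops to a single bond. The pyridyl ring stays on C5 throughout, and the diene has moved round the ring.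

The saddle point and the minima on both sides were optimised at B3LYP-D3(BJ)/def2-SVP; each of the other levels is a single point on those geometries. A word on conventions comes next: unless something else is named, an energy here is an electronic energy at B3LYP-D3(BJ)/def2-SVP in the gas phase, and a barrier is counted from the reactant at its lowest located minimum.

What does each change of level do to the barrier? We take the levels by name. To start, going from B3LYP-D3(BJ)/def2-SVP to M06-2X/def2-TZVP//B3LYP-D3(BJ)/def2-SVP, in electronic energy in the gas phase, moves the barrier, counted from the reactant at its lowest located minimum, by 0.9 kcal/mol, which counts as about the same. Next, going from B3LYP-D3(BJ)/def2-SVP to PBE0-D3(BJ)/def2-SVP//B3LYP-D3(BJ)/def2-SVP, in electronic energy in the gas phase, lowers the barrier, counted from the reactant at its lowest located minimum, by 1.9 kcal/mol. Then, going from B3LYP-D3(BJ)/def2-SVP to ωB97X-D/def2-SVP//B3LYP-D3(BJ)/def2-SVP, in electronic energy in the gas phase, raises the barrier, counted from the reactant at its lowest located minimum, by 1.2 kcal/mol.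

How high is the barrier itself at each of these levels? In the same order, the barrier in electronic energy above the reactant at its lowest located minimum in the gas phase, always with the saddle point and the minima on both sides as optimised at B3LYP-D3(BJ)/def2-SVP, comes to 44.5 kcal/mol at B3LYP-D3(BJ)/def2-SVP, 45.4 kcal/mol at M06-2X/def2-TZVP, 42.6 kcal/mol at PBE0-D3(BJ)/def2-SVP and 45.7 kcal/mol at ωB97X-D/def2-SVP.

And how do the two sides of the step compare in energy? At the geometry's own level the calculation finds a reaction energy in electronic energy between the separate, relaxed molecules of the two sides at B3LYP-D3(BJ)/def2-SVP in the gas phase that comes to 1.6 kcal/mol. The next level has a reaction energy in electronic energy between the separate, relaxed molecules of the two sides at M06-2X/def2-TZVP//B3LYP-D3(BJ)/def2-SVP in the gas phase that comes to 1.1 kcal/mol. After it comes a reaction energy in electronic energy between the separate, relaxed molecules of the two sides at PBE0-D3(BJ)/def2-SVP//B3LYP-D3(BJ)/def2-SVP in the gas phase that comes to 1.6 kcal/mol. The remaining single points yield a reaction energy in electronic energy between the separate, relaxed molecules of the two sides at ωB97X-D/def2-SVP//B3LYP-D3(BJ)/def2-SVP in the gas phase that comes to 1.2 kcal/mol.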